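Start with the groups on the labelled atoms, and read them from this drawing: `COc1cccc(/[N:7]=[CH:4]/[O:2][c:3]2ccccc2)c1>>COc1cccc([N:7]([CH:4]=[O:2])[c:3]2ccccc2)c1`. The step drawn here, read from left to right, is a Chapman rearrangement.

What sits on N7 in the reactant? It has two neighbours: C4, through a double bond, and a benzene ring that carries a methoxy group meta to the nitrogen. What sits on C4? You find one hydrogen, the double bond to N7 and a single bond to O2, and that arrangement makes the reactant an imidate. And O2? It is the link between C4 and C3. C3 is a carbon of a phenyl ring with no substituent of its own, and the two ring positions next to C3 each bear a hydrogen. No atom on either side of the arrow has a formal charge.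

Now follow the labelled atoms along the reactant: C3, O2, C4, N7. That is a chain of four atoms, with the phenyl ring at the C3 end and the methoxy-bearing ring at the N7 end.

Which bonds must change? Set the two sides next to each other and read them off. C3-O2 breaks. C3-N7 forms. O2-C4 rises to a double bond, and C4-N7 drops to a single bond. So one bond forms and one breaks, and the two bonds of the middle of the chain change their order. What stays as it was? The methoxy-bearing ring is on N7 on both sides, and the hydrogen is on C4 on both sides.

What is new in the product? It is a formamide: N7 now bears two aryl rings and a formyl group, and O2 is the carbonyl oxygen of that group, bonded to no ring.

Both barriers count from the reactant at its lowest located minimum, at B3LYP-D3(BJ)/def2-SVP, with geometries and harmonic frequencies of that level, as an ideal gas at 298.15 K and 1 atm; in this class one molecule passes through the saddle point. From electronic to Gibbs free energy a barrier adds three changes: zero-point energy, thermal enthalpy, and entropy times minus the temperature. This reaction's barrier: 44.1 kcal/mol in electronic energy, 42.1 kcal/mol in free energy; the correction is -2.0 kcal/mol. 127 reactions of the class are counted: their median correction is -1.0 kcal/mol, and four of five run from -1.7 kcal/mol to -0.5 kcal/mol; here it lies under that range. What to try on a further reaction of the class: take off 1.0 kcal/mol, allow a margin of 0.7 kcal/mol; at least four cases in five stayed inside that. Here: 43.1 kcal/mol with the median correction, 42.1 kcal/mol by the calculation: 1.0 kcal/mol apart, outside the margin.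

How often such an estimate holds was counted on some computed cases of the class; for further cases it may hold less often.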